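One bond has to be made and two have to be broken in `COC(=O)c1c(N[C:6](=[O:1])[O:3][C:9](C)(C)[CH3:5])[nH]c(C(=O)c2ccccc2)c1-c1ccc(Cl)cc1>>COC(=O)c1c(N[C:6]([OH:1])=[O:3])[nH]c(C(=O)c2ccccc2)c1-c1ccc(Cl)cc1.C[C:9](C)=[CH2:5]`. O1-H5 forms, O3-C9 breaks and C5-H5 breaks. Read left to right, the step is a loss of isobutene from a tert-butyl carbamate.

Now the atoms around those three bonds. C6 is the carbamate carbon. It carries O1 as its carbonyl oxygen, O3 as the oxygen on the tert-butyl side, and the nitrogen that joins the carbamate to the five-membered ring. C9 is the tert-butyl carbon: it is bonded to O3 and to three carbons, and C5 is one of these, a methyl carbon holding H5. The atoms O1, C6, O3, C9 and C5 are linked in a row. O1 and C5 are the two ends of that row, and H5 sits on C5. The methyl ester, the benzoyl group and the chlorophenyl ring all stand on the five-membered ring, and none of them is bonded to a labelled atom. As drawn, C6-O1 drops to a single bond, C6-O3 rises to a double bond and C9-C5 becomes double.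

That leaves several open questions. How far apart are O3 and C9 at the transition state? Where does H5 stand between C5 and O1? How high does the barrier lie, and how do the two sides of the step compare in energy?

Take the distances to begin with. The calculation returns O3-C9 of length 1.47 Å at the path's start and a C5-H5 distance of 1.09 Å at the reactant end. Set beside these are lengths of 1.39 Å for O1-H5 and 2.21 Å for O3-C9 and 1.25 Å for C5-H5 at the saddle. For the bond that forms, the optimised structure has O1-H5 of length 0.98 Å at the product end of the path.

Now the bond orders: the Wiberg bond orders are those of GFN2-xTB. How much of each drawn bond is present at the saddle point? The three bonds that are made or broken show an O1-H5 bond order of 0.28 at the saddle, an O3-C9 bond order of 0.19 and a C5-H5 bond order of 0.54. Around the carbamate carbon, the two links to oxygen have a C6-O1 bond order of 1.36 and a C6-O3 bond order of 1.48. The pair of carbons that makes the double bond of isobutene has a C9-C5 bond order of 1.37.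

Next comes the height of the step. One note on the energies: counting starts at the reactant-side minimum, in gas-phase electronic energy. Behind energies and coordinates stands OrbMol v2 (a neural network potential). The potential mimics ωB97M-V with def2-TZVPD. A small network taught on like steps at the potential's target DFT level adjusted the electronic energies and left the geometries unchanged. The calculation puts this step at a barrier of 51.2 kcal/mol. Where does the step finish? It closes with a reaction energy of 22.1 kcal/mol between the path's two minima, with the products still together as one complex. One starting conformer underlies the barrier. Zero-point energy is not part of the electronic energies, and a hydrogen moves in this step.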